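Bonds to make and break in `C[N+:5](C)(C)[N-:3][C:4](=[O:1])[c:8]1ccccc1Cl>>C[N:5](C)C.Clc1cccc[c:8]1[N:3]=[C:4]=[O:1]`: C8-N3 forms, C8-C4 breaks, N3-N5 breaks. As drawn, from left to right, this step is a Curtius-type rearrangement of an N-acyl aminimide, the carbon group passing from the acyl carbon to nitrogen as the tertiary amine leaves.

Starting material first. It is one neutral molecule with two opposite formal charges on neighbouring atoms. N5 is the cationic end: it bears three methyl groups and a single bond to N3, four bonds in all and a formal plus charge. N3 is the anionic end: it has a formal minus charge, bears no hydrogen atom and has two bonds, one to N5 and one to the acyl carbon C4. C4 carries a double bond to O1 and a single bond to C8. C8 belongs to a benzene ring, and its two ring neighbours are a carbon bearing a chlorine atom and an unsubstituted ring carbon. The group that has to shift is this whole chlorophenyl ring, attached through C8.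

One molecule goes in and two come out. N5 is now the uncharged nitrogen of trimethylamine. The other product is an aryl isocyanate: C8 now bears N3, C4-N3 rises to a double bond, and C4 bears double bonds to both N3 and O1, with no ring carbon attached.

In this class one molecule passes through the saddle point; level, geometries and harmonic frequencies: B3LYP-D3(BJ)/def2-SVP; an ideal gas, 298.15 K, 1 atm; barriers count from the reactant at its lowest located minimum. A Gibbs free energy of activation adds to the electronic barrier the changes in zero-point energy, thermal enthalpy and, times minus the temperature, entropy. This step shows 30.3 kcal/mol as electronic barrier and 25.3 kcal/mol in free energy, hence a correction of -5.0 kcal/mol. A median correction of -5.8 kcal/mol comes from 33 counted steps of the class; the range -6.1 kcal/mol to -5.3 kcal/mol covers four of five; the step told here lies over that range. Expect a further step's barrier in free energy to be its electronic barrier less 5.8 kcal/mol, with a margin of 0.5 kcal/mol, as in at least four of five counted steps of the class. On this step the rule predicts 24.5 kcal/mol, the calculation finds 25.3 kcal/mol, 0.8 kcal/mol away, outside the margin.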